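The alkenes `[CH2:8]=[CH:2]C1CC1` and `[CH2:8]=[CH:2]c1cccc(Cl)c1` each carry a terminal methylene carbon, C8, joined to a substituted vinyl carbon, C2. The cyclopropyl group sits on C2 in the first and the 3-chlorophenyl group sits on C2 in the second, and this group is the one change between them. The partner is the dipole `[CH2:4]=[O+:1][O-:9]`, with its carbon C4 and terminal oxygen O9 on either side of the central O1. The reaction as drawn for the cyclopropyl member is `[CH2:4]=[O+:1][O-:9].C1CC1[CH:2]=[CH2:8]>>C1CC1[C@H:2]1[O:9][O:1][CH2:4][CH2:8]1`. Two bonds form, C4-C8 and O9-C2. The changed group therefore stands on an atom that gains a bond. The products `C1C[C@@H](C2CC2)OO1` and `Clc1cccc([C@H]2CCOO2)c1` each hold a five-membered ring.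

The forecaster reasoned that C2 would carry positive or radical-like character at the transition state. It reasoned that the substituent would have to absorb this character. The aryl ring should do this well through direct conjugation with the vinyl group, and it should also raise the filled orbital of the alkene. The forecaster thought the meta chlorine would only trim this benefit. The cyclopropyl group was expected to help through its bent bonds, but its conjugation with the vinyl group should be weaker. The forecaster expected the 3-chlorophenyl member to have the lower barrier and guessed a size for the gap.

The level is ωB97M-V/def2-TZVP//B3LYP-D3(BJ)/def2-SVP in the gas phase and the energies are given in electronic energy, unless something else is named; a barrier is counted from the separated molecules. Each member's transition state is the endo one; the exo paths are not compared here. The blind forecast that the 3-chlorophenyl member would have the lower barrier holds: the barrier in electronic energy above the separated molecules at ωB97M-V/def2-TZVP//B3LYP-D3(BJ)/def2-SVP in the gas phase for the 3-chlorophenyl member, -3.9 kcal/mol, is lower than that for the cyclopropyl member, -2.8 kcal/mol. On the size of the difference, the blind forecast of 1.5 kcal/mol for the gap by which the 3-chlorophenyl member would lie below the other, both barriers taken in electronic energy above the separated molecules at ωB97M-V/def2-TZVP//B3LYP-D3(BJ)/def2-SVP in the gas phase, came out 0.4 kcal/mol too large, which counts as a hit. In the calculation, the barrier in electronic energy above the separated molecules at ωB97M-V/def2-TZVP//B3LYP-D3(BJ)/def2-SVP in the gas phase of the 3-chlorophenyl member lies 1.1 kcal/mol below that of the cyclopropyl member.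

Next come the transition states. Bond orders are Wiberg bond orders in the IAO basis and charges are IAO charges, at B3LYP-D3(BJ)/def2-SVP. The bond at the changed carbon is O9-C2. The two members are about the same in the share of its change in bond order that O9-C2 has made, the charge on C4 and the charge on C8, all at the transition state. The other new bond, C4-C8, forms at C8, the neighbour of C2. The share of its change in bond order that C4-C8 has made at the transition state of the cyclopropyl member, 24%, is larger than that at the transition state of the 3-chlorophenyl member, 18%. The transition state is early in both members.

Turning to the oxygen that joins C2, the charge on O9 at the transition state of the 3-chlorophenyl member, -0.41 e, is more positive than that at the transition state of the cyclopropyl member, -0.44 e. At C2 itself the calculation shows a charge of -0.05 e on C2 at the transition state of the cyclopropyl member beside a charge of -0.07 e on C2 at the transition state of the 3-chlorophenyl member.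

At the far end of the path, the reaction energy in electronic energy between the separate, relaxed molecules of the two sides at ωB97M-V/def2-TZVP//B3LYP-D3(BJ)/def2-SVP in the gas phase for the cyclopropyl member, -72.0 kcal/mol, is lower than that for the 3-chlorophenyl member, -70.2 kcal/mol. For the method behind the geometries, the barrier in electronic energy above the separated molecules at B3LYP-D3(BJ)/def2-SVP in the gas phase for the cyclopropyl member, -6.7 kcal/mol, and that for the 3-chlorophenyl member, -6.7 kcal/mol, are about the same.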